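`CC(CC[C@]1(OC2=[C:8](CCC(C)C)[C:5](c3c(C2=O)cccc3)=[CH2:3])C(c2c(cccc2)C(=O)C1=O)=O)C.F[C:6](F)F`

How high is the barrier when the trifluoromethyl radical adds to this substrate, and how far apart are C3 and C6 in the transition structure?

Let us begin with what the forecaster could see, and what it could not. The forecaster saw the drawn structures and the bonds that change; it saw no number of the calculation. You can look at the same drawing, so here is the reaction: `CC(CC[C@]1(OC2=[C:8](CCC(C)C)[C:5](c3c(C2=O)cccc3)=[CH2:3])C(c2c(cccc2)C(=O)C1=O)=O)C.F[C:6](F)F>>[C:5]1([C:8](CCC(C)C)=C(O[C@]2(C(c3c(C(=O)C2=O)cccc3)=O)CCC(C)C)C(c2ccccc21)=O)[CH2:3][C:6](F)(F)F`

What happens here is an addition of a carbon radical to the unsubstituted end of a vinyl arene.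

Now read the atoms off the drawing. In the substrate, C3 is the methylene carbon, double-bonded to C5. C5 is bonded to C8 and to the fused benzene ring. C6 is the radical carbon and carries the three fluorines. In the product, C3-C6 is a new bond, C3-C5 becomes a single bond, and the unpaired electron is drawn on C5.

The forecaster reasoned that attack at the terminal carbon C3 would place the unpaired electron on C5, where the benzene ring and the neighbouring ring double bond should delocalize it. The forecaster pictured the trifluoromethyl radical as small, strongly electrophilic and very reactive. It argued that polar effects should help the addition. The forecaster concluded that a strong new bond and a stabilized product radical should make the step strongly exothermic. It expected a very early transition state and a long C3-C6 distance. The forecaster judged that tightening the loosely bound partners should cost some entropy and should raise the free energy barrier modestly above the electronic one.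

Now we can turn to the calculation. For everything that comes next, energies are gas-phase free energy (Grimme's treatment of low modes, 298 K, 1 atm), counted from the two partners' complex. A neural network potential named OrbMol v2 supplied the energies and coordinates.

Take the forming bond. The transition state shows a C3-C6 distance of 2.77 Å in the transition structure. The forecast of 2.45 Å for C3-C6 was 0.32 Å too short. The product shows C3-C6 at 1.52 Å at the product end.

Then come the two bonds that meet at C5, each seen in three structures. The reactant has C3-C5 at 1.34 Å in the path's first minimum, the transition state has C3-C5 at 1.34 Å at the saddle, and the product has C3-C5 of length 1.51 Å at the path's product end. For the other bond, the reactant has C5-C8 measuring 1.47 Å at the path's reactant end, the transition state has C5-C8 measuring 1.47 Å in the transition structure, and the product has a C5-C8 distance of 1.38 Å in the path's last minimum.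

Last, the energies you asked about. This step carries a -55.4 kcal/mol reaction energy from one end of the path to the other. The addition has a 3.0 kcal/mol barrier. The blind guess of 3.0 kcal/mol for the barrier was right to the printed digit. The start is one located arrangement of the partners, in one conformer, which need not be the lowest. The potential aims to copy ωB97M-V with def2-TZVPD.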